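`CCOC(=O)[C:1]1=[C:2](C)[N:7](C)[C:4](=[O:10])[C:5]1=[O:6]>>CCOC(=O)[C:1](/[C:2](C)=[N:7]/C)=[C:5]=[O:6].[C-:4]#[O+:10]`

`C[Si](C)(C)[C:1]1=[C:2](C)[N:7](C)[C:4](=[O:10])[C:5]1=O>>C[Si](C)(C)[C:1](/[C:2](C)=[N:7]/C)=[C:5]=O.[C-:4]#[O+:10]`

As drawn, from left to right, either reaction is a loss of carbon monoxide from a pyrrole-2,3-dione to an imidoylketene.

Same in both: the starting molecule is a five-membered ring of C1, C2, N7, C4 and C5. C1 and C2 share the ring's carbon-carbon double bond, C2 carries a methyl group and N7 carries a methyl group. C4 and C5 are neighbouring ring carbonyl carbons, with O10 on C4 and the other carbonyl oxygen on C5; C4 is also bonded to N7, which makes it an amide carbon.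

The bond changes are also shared. N7-C4 and C4-C5 break, and the ring opens. C4 and O10 depart as carbon monoxide, the second product in each reaction. N7-C2 rises to a double bond, giving the imine, C1-C2 drops to a single bond, C4-O10 rises to a triple bond, and C5-C1 rises to a double bond, giving the ketene.

The one difference is the group on C1: an ethoxycarbonyl group, bonded through its carbonyl carbon, in the ethoxycarbonyl member, and a trimethylsilyl group, bonded through silicon, in the trimethylsilyl member. C1 keeps that group in the imidoylketene. It gains and loses no bond itself, though it stands next to C5, which loses one.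

Which barrier is the lower is said only for gaps over 1.0 kcal/mol; the zero of both barriers is the reactant at its lowest located minimum; all barriers here are electronic energies in the gas phase; the energies at both levels rest on the geometries optimised at B3LYP-D3(BJ)/def2-SVP.

At B3LYP-D3(BJ)/def2-SVP the calculation gives 48.1 kcal/mol for the ethoxycarbonyl member and 46.2 kcal/mol for the trimethylsilyl member; between the two lies a gap of 1.9 kcal/mol, the trimethylsilyl member being the lower.

The ethoxycarbonyl member's barrier stands at 43.2 kcal/mol and the trimethylsilyl member's at 41.3 kcal/mol at B3LYP-D3(BJ)/def2-TZVP: the two lie 1.9 kcal/mol apart, and the trimethylsilyl member has the lower barrier.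

The change from B3LYP-D3(BJ)/def2-SVP to B3LYP-D3(BJ)/def2-TZVP moves the ethoxycarbonyl member's barrier by -4.9 kcal/mol and the trimethylsilyl member's by -4.9 kcal/mol: taken as the trimethylsilyl member's barrier less the ethoxycarbonyl member's, the gap is -1.9 kcal/mol before the change and after, no move to the tenth.

For the 202 pairs counted in this class, which 139 reactions make up, the median size of a barrier's move is 5.1 kcal/mol, that of a gap's move 0.3 kcal/mol; 0.5 kcal/mol or less holds for eight of ten gaps; 139 of the pairs have a gap that is called at B3LYP-D3(BJ)/def2-SVP: at B3LYP-D3(BJ)/def2-TZVP the order is kept in 126 of these, turned round in none and too close to call in 13; this pair is among those counted.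

As for a further pair of this class, what the gap is at B3LYP-D3(BJ)/def2-SVP serves as the estimate at B3LYP-D3(BJ)/def2-TZVP, and 0.5 kcal/mol is what eight of ten keep within; a single barrier is another matter: its median move, 5.1 kcal/mol, is at least twice the gap's, 0.3 kcal/mol; the 0.5 kcal/mol comes from the spread of the gaps' moves and holds nothing of the error of either level.

For this pair the gap's move is 0.0 kcal/mol: within the 0.5 kcal/mol of eight in ten; the order of the two holds, with the trimethylsilyl member the lower at B3LYP-D3(BJ)/def2-SVP as at B3LYP-D3(BJ)/def2-TZVP.

How often such an estimate holds was counted on some computed cases of the class; for further cases it may hold less often.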